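The forecaster's first thought went to the boron atom on its five-membered ring. The step as drawn is `Fc1ccc([C:5]2=[CH:3][C@@H:6]([B:2]3OCCO3)[CH:8]=[CH:4]2)cc1>>Fc1ccc([C:5]2=[CH:4][C@H:8]([B:2]3OCCO3)[CH:6]=[CH:3]2)cc1`. As drawn, from left to right, this step is a [1,5]-sigmatropic shift of a boryl group around a cyclopentadiene ring. The two sides of this step are mirror images of one molecule, which a drawing without stereo marks does not show: the step is degenerate.

Reading the reactant around the ring, C5 bears the fluorophenyl group and is double-bonded to C3. C6 is the saturated ring carbon that holds B2, C8 is double-bonded to C4, and C4 closes the ring back to C5. Boron also belongs to a second five-membered ring, made of two oxygens and two carbons. B2-C6 breaks and B2-C8 forms. C6-C3 rises to a double bond and C4-C5 rises to a double bond, while C8-C4 drops to a single bond and C5-C3 drops to a single bond.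

The forecaster reasoned that the empty orbital on boron would make this move easy. It pictured boron over the edge between C6 and C8, bonded to both carbons at once. It assumed that boron would split off neither as a cation nor as an anion. The forecaster argued that the fluorophenyl group on C5 was placed alike toward both ends, so the two ends should match in energy. A shift with matched ends should have its transition state centred between them, the forecaster concluded. It expected the two boron-carbon bonds to be equal in length there. It also expected the bridging arrangement to stretch each of them past a normal boron-carbon single bond. For the height of the barrier, the forecaster thought the oxygens on boron would donate into its empty orbital and blunt it, and that this would raise the barrier. It reasoned that the aryl group on C5 would give slight help to the delocalised ring at the transition state. The forecaster concluded that these two effects would settle the barrier and that the transition state would be central.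

Now the calculation. The setting, unless another is named: electronic energy, ωB97M-V/def2-TZVP//B3LYP-D3(BJ)/def2-SVP, the gas phase, with a barrier measured from the minimum at the reactant end of the path. The path runs in one stage, through a saddle point with a single imaginary frequency of 390i cm-1. How high is that saddle point? The calculation gives a barrier of 13.6 kcal/mol at ωB97M-V/def2-TZVP//B3LYP-D3(BJ)/def2-SVP in the gas phase, in electronic energy, above the minimum at the reactant end of the path. The blind forecast of 15.0 kcal/mol for the barrier in electronic energy above the minimum at the reactant end of the path at ωB97M-V/def2-TZVP//B3LYP-D3(BJ)/def2-SVP in the gas phase turned out 1.4 kcal/mol too high, which counts as a hit.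

Next come the two boron-carbon distances. The breaking bond shows B2-C6 at 1.58 Å at the reactant end of the path, then B2-C6 at 1.76 Å at the transition state. The forecast of 1.95 Å for B2-C6 turned out 0.19 Å too long. In the optimised saddle point, the forming bond shows B2-C8 at 1.77 Å. The forecast of 1.95 Å for B2-C8 turned out 0.18 Å too long.

That leaves the look of the transition state. Bond orders are Wiberg bond orders in the IAO basis and charges are IAO charges, at B3LYP-D3(BJ)/def2-SVP. On the carbon that boron leaves, the computed values are C6 with a charge of -0.26 e at the reactant end of the path, then C6 with a charge of -0.20 e at the transition state. On the carbon that receives it, they are C8 with a charge of -0.14 e at the reactant end of the path, then C8 with a charge of -0.20 e at the transition state. Around the ring, the saddle point has C6-C3 with a bond order of 1.30 and C4-C5 with a bond order of 1.39. Beside these stand C8-C4 with a bond order of 1.31 and C5-C3 with a bond order of 1.40. The two bonds to boron show B2-C8 with a bond order of 0.50 and B2-C6 with a bond order of 0.52. B2-C8 stands at 54% of its change in bond order, and B2-C6 stands at 45% of its change in bond order. On average the two forming and breaking bonds stand at 49% of their change in bond order. The blind forecast that the transition state would be central holds: this is a central transition state.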